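In `COC[C:9](=[O:1])[N:3](C)[SiH:6](C)C>>COC/[C:9]([O:1][SiH:6](C)C)=[N:3]\C`, C9 on the left carries the carbonyl oxygen O1, the amide nitrogen N3 and a methoxymethyl group, while N3 carries a methyl group and Si6, and Si6 carries two methyl groups and a hydrogen. Reading across to the right side, Si6-O1 forms and Si6-N3 breaks, N3-C9 rises to a double bond, and C9-O1 drops to a single bond. As drawn, from left to right, this step is a 1,3-shift of a silyl group from nitrogen to oxygen.

The forecaster pictured Si6 bridging N3 and O1 in a ring. It reasoned that silicon would tolerate the extra bond and that its long bonds would ease the shift. The forecaster thought the charge already on O1 would make it a good receiver for silicon. It expected the small groups on Si6 and N3 to leave the approach open. The forecaster reasoned that the methoxymethyl group should lower the barrier a little without taking part.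

For the balance between the two sides, the forecaster reasoned that the new bond from silicon to oxygen should be stronger than the old one from silicon to nitrogen. It expected the carbon-oxygen double bond given up to be stronger than the carbon-nitrogen double bond gained, and it expected the amide to give up its special stabilisation as well. The forecaster concluded that these effects would nearly cancel and that the product would end slightly downhill.

The height of the climb comes first. What follows is electronic energy at ωB97M-V/def2-TZVP on geometries from B3LYP-D3(BJ)/def2-SVP in the gas phase wherever nothing else is named, with each barrier counted from the reactant at its lowest located minimum. For this shift the calculation gives a 15.7 kcal/mol barrier in electronic energy above the reactant at its lowest located minimum at ωB97M-V/def2-TZVP//B3LYP-D3(BJ)/def2-SVP in the gas phase. The blind forecast of 23.0 kcal/mol for the barrier in electronic energy above the reactant at its lowest located minimum at ωB97M-V/def2-TZVP//B3LYP-D3(BJ)/def2-SVP in the gas phase was 7.3 kcal/mol too high.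

The other kinds of energy follow one at a time. Counting zero-point energy gives a 15.0 kcal/mol barrier in electronic energy with zero-point energy above the reactant at its lowest located minimum at ωB97M-V/def2-TZVP//B3LYP-D3(BJ)/def2-SVP in the gas phase. Enthalpy brings a 14.7 kcal/mol barrier in enthalpy above the reactant at its lowest located minimum at ωB97M-V/def2-TZVP//B3LYP-D3(BJ)/def2-SVP in the gas phase. Going from electronic energy to enthalpy at B3LYP-D3(BJ)/def2-SVP in the gas phase moves the barrier, counted from the reactant at its lowest located minimum, by 0.9 kcal/mol, which counts as about the same. The harmonic treatment of free energy shows a 15.1 kcal/mol barrier in free energy (harmonic, 1 atm) above the reactant at its lowest located minimum at ωB97M-V/def2-TZVP//B3LYP-D3(BJ)/def2-SVP in the gas phase. Treating the low modes after Grimme shows a 15.3 kcal/mol barrier in free energy (low modes after Grimme, 1 atm) above the reactant at its lowest located minimum at ωB97M-V/def2-TZVP//B3LYP-D3(BJ)/def2-SVP in the gas phase.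

The standard state of a free energy says at what pressure or concentration each species is counted, and for dissolved species that reference is a concentration. On that footing the calculation reports a 15.3 kcal/mol barrier in free energy (low modes after Grimme, 1 M) above the reactant at its lowest located minimum at ωB97M-V/def2-TZVP//B3LYP-D3(BJ)/def2-SVP in the gas phase. Going from electronic energy to free energy (low modes after Grimme, 1 M) at B3LYP-D3(BJ)/def2-SVP in the gas phase moves the barrier, counted from the reactant at its lowest located minimum, by 0.4 kcal/mol, which counts as about the same.

Where does the count start? From a second starting point, the climb comes out as a 13.9 kcal/mol barrier in electronic energy above the minimum at the reactant end of the path at ωB97M-V/def2-TZVP//B3LYP-D3(BJ)/def2-SVP in the gas phase.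

Now to where the step leads, the product `C/N=C(\COC)O[SiH](C)C`. The path ends show a reaction energy in electronic energy between the minima at the two ends of the path at ωB97M-V/def2-TZVP//B3LYP-D3(BJ)/def2-SVP in the gas phase that comes to 2.5 kcal/mol. They also show a reaction energy in electronic energy between the minima at the two ends of the path at B3LYP-D3(BJ)/def2-SVP in the gas phase that comes to 4.2 kcal/mol. The separate molecules show a reaction energy in electronic energy between the separate, relaxed molecules of the two sides at ωB97M-V/def2-TZVP//B3LYP-D3(BJ)/def2-SVP in the gas phase that comes to 4.3 kcal/mol. The blind forecast of -2.0 kcal/mol for the reaction energy in electronic energy between the separate, relaxed molecules of the two sides at ωB97M-V/def2-TZVP//B3LYP-D3(BJ)/def2-SVP in the gas phase was 6.3 kcal/mol too low.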